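Student: What has to happen to the bonds in `C[C:7](=[O:6])[N-:4][N+:8]#[C:2]c1ccoc1>>C[c:7]1[o:6][c:2](-c2ccoc2)[n:8][n:4]1`?

Tutor: Start with the one bond that must be made, C2-O6. No bond breaks outright in this drawing, but three neighbours are redrawn. C7-O6 drops to a single bond. N4-C7 rises to a double bond. C2-N8 is drawn triple on the left and double on the right. The step drawn here, read from left to right, is a ring closure of an N-acyl nitrile imine to a 1,3,4-oxadiazole. The product carries a new ring of five atoms.

Now look at what sits around those atoms. C7 carries a methyl group and the oxygen O6. C2 carries a furan ring, which stays attached throughout. In the reactant, N4 bears the formal negative charge and N8 the formal positive one, and the chain C7, N4, N8, C2 links the two ends that have to meet.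

That leaves some open questions. How far apart are O6 and C2 at the transition state? How much of the new bond exists there? What has happened to the three neighbouring bonds? What happens to the charges on the two atoms that join? And what does the step cost?

Take the distance. The optimised saddle point has C2-O6 measuring 2.33 Å at the transition state. In the finished ring, the calculation has C2-O6 measuring 1.36 Å at the product end of the path.

For the extent of bonding we need a yardstick: charges are IAO charges and bond orders are Wiberg bond orders in the IAO basis, at B3LYP-D3(BJ)/def2-SVP. The forming bond shows a C2-O6 bond order of 0.20 at the transition state, and C2-O6 stands at 15% of its change in bond order. The saddle point is early. The neighbouring bonds at that point come out with an N4-C7 bond order of 1.22 at the transition state, a C2-N8 bond order of 2.21 and a C7-O6 bond order of 1.63. Along the path the bonds change in one stage.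

Next, the two atoms that join. The oxygen has a charge of -0.47 e on O6 at the reactant end of the path, and a charge of -0.47 e on O6 at the transition state. The carbon partner has a charge of 0.09 e on C2 at the reactant end of the path, and a charge of 0.17 e on C2 at the transition state.

Now for the cost. Unless something else is named, an energy here is an electronic energy at ωB97M-V/def2-TZVP on geometries from B3LYP-D3(BJ)/def2-SVP in the gas phase, and a barrier is counted from the minimum at the reactant end of the path. For the climb to the saddle point, the calculation gives a barrier in electronic energy above the minimum at the reactant end of the path at ωB97M-V/def2-TZVP//B3LYP-D3(BJ)/def2-SVP in the gas phase that comes to 4.1 kcal/mol.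

And where does the step end? The ring closure comes with a -42.6 kcal/mol reaction energy in electronic energy between the minima at the two ends of the path at ωB97M-V/def2-TZVP//B3LYP-D3(BJ)/def2-SVP in the gas phase.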